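`CC(=O)[C:1]1=[CH:6][CH2:9][CH:4]=[C:7](C)[CH2:5]1`

H9-C9 and C5-H5 break in the reaction `CC(=O)[C:1]1=[CH:6][CH2:9][CH:4]=[C:7](C)[CH2:5]1>>CC(=O)[c:1]1[cH:6][cH:9][cH:4][c:7](C)[cH:5]1.[H][H]`. H9-H5 forms as the new bond. As drawn, from left to right, this step is a loss of dihydrogen from a cyclohexa-1,4-diene to an arene. The reactant `CC(=O)[C:1]1=[CH:6][CH2:9][CH:4]=[C:7](C)[CH2:5]1` has a six-membered ring of carbon atoms with two double bonds, C6-C1 and C7-C4. The two methylene carbons of the ring, C9 and C5, stand across the ring from each other. C9 carries H9 and one other hydrogen, and its ring neighbours are C6 and C4, each of which bears one hydrogen. C5 carries H5 and one other hydrogen, and its ring neighbours are C1, which bears an acetyl group, and C7, which bears a methyl group. H9 leaves C9 and H5 leaves C5, and these two atoms make up the dihydrogen molecule `[H][H]`. The ring of the product is the arene `CC(=O)[c:1]1[cH:6][cH:9][cH:4][c:7](C)[cH:5]1`, in which C9 and C5 each hold one hydrogen and all six ring carbons are drawn alike. The structures are the gas-phase ones throughout, and a solvent model is laid on them in single-point calculations; one level serves throughout, B3LYP-D3(BJ)/def2-SVP, and the energies are electronic; a barrier is counted from the reactant at its lowest located minimum. For this step a barrier of 46.5 kcal/mol in the gas phase stands beside one of 46.4 kcal/mol in a conductor-like polarizable continuum model of acetonitrile: a change of -0.1 kcal/mol. In the class as counted, 117 steps, the barrier shifts by a median of -0.3 kcal/mol, in eight of ten steps by -0.5 kcal/mol to -0.1 kcal/mol; this step belongs to those counted and lies at the upper edge of that span. When a further step of the class is taken up, the estimate of the barrier in the conductor-like model of acetonitrile is the value in the gas phase less 0.3 kcal/mol; the margin that goes with the estimate is 0.2 kcal/mol, the span's greatest distance from the median; the margin takes up the spread of the shift: how near a continuum model comes to a real solvent is another matter; with 0.2 kcal/mol of margin on 0.3 kcal/mol, eight cases of ten share the sign of the shift, while its size runs from -0.5 kcal/mol to -0.1 kcal/mol. Carried out on this step, the rule gives 46.5 kcal/mol less 0.3 kcal/mol, that is 46.2 kcal/mol; computed in the conductor-like model of acetonitrile, the barrier is 46.4 kcal/mol; the two lie 0.2 kcal/mol apart, inside the margin; the barrier in the gas phase, left as it is, lies 0.1 kcal/mol from the value computed in the conductor-like model of acetonitrile: nearer than the rule's estimate.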